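Question: how high is the barrier of the step `C/[N:2]=[N+:8](\C)[N-:4]C1CC1.FC[C:1]#[CH:5]>>C[N:2]1[N:8](C)[N:4](C2CC2)[C:1](CF)=[CH:5]1`, and how does that number depend on the way it is quoted?

The ring in which the bonds change holds five atoms at the transition state: N2, N8, N4, C1 and C5. N2 and N8 each carry a methyl group, N4 carries a cyclopropyl group, C1 carries the fluoromethyl group and C5 carries a hydrogen. In this ring N2-C5 and N4-C1 form, N2-N8 drops to a single bond and C5-C1 drops to a double bond. As drawn, from left to right, this step is a 1,3-dipolar cycloaddition of an azimine to an alkyne.

How high does the saddle point stand? What happens to that figure as one kind of energy gives way to the next? And what happens when the count begins somewhere else?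

Here energies are given in electronic energy at ωB97M-V/def2-TZVP//B3LYP-D3(BJ)/def2-SVP in the gas phase, unless something else is named, and a barrier is counted from the separated molecules. On that convention the calculation gives a 12.4 kcal/mol barrier in electronic energy above the separated molecules at ωB97M-V/def2-TZVP//B3LYP-D3(BJ)/def2-SVP in the gas phase.

The bare electronic energy is the start of the ladder. With the vibrational zero point included, the saddle point carries a 13.5 kcal/mol barrier in electronic energy with zero-point energy above the separated molecules at ωB97M-V/def2-TZVP//B3LYP-D3(BJ)/def2-SVP in the gas phase. Enthalpy comes next, with a 13.0 kcal/mol barrier in enthalpy above the separated molecules at ωB97M-V/def2-TZVP//B3LYP-D3(BJ)/def2-SVP in the gas phase. Seen as a shift, going from electronic energy to enthalpy at B3LYP-D3(BJ)/def2-SVP in the gas phase moves the barrier, counted from the separated molecules, by 0.6 kcal/mol, which counts as about the same.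

Free energy is the next rung, and there the saddle point carries a 26.5 kcal/mol barrier in free energy (harmonic, 1 atm) above the separated molecules at ωB97M-V/def2-TZVP//B3LYP-D3(BJ)/def2-SVP in the gas phase. The treatment of low modes after Grimme places the entropy of each vibration between that of a harmonic oscillator and that of a free rotor, closer to the rotor the softer the vibration, while zero-point energy and enthalpy stay harmonic. With that treatment the figure becomes a 26.7 kcal/mol barrier in free energy (low modes after Grimme, 1 atm) above the separated molecules at ωB97M-V/def2-TZVP//B3LYP-D3(BJ)/def2-SVP in the gas phase.

The standard state is the last choice on the ladder. The other standard state brings a 24.6 kcal/mol barrier in free energy (harmonic, 1 M) above the separated molecules at ωB97M-V/def2-TZVP//B3LYP-D3(BJ)/def2-SVP in the gas phase. Beside it stands a 24.8 kcal/mol barrier in free energy (low modes after Grimme, 1 M) above the separated molecules at ωB97M-V/def2-TZVP//B3LYP-D3(BJ)/def2-SVP in the gas phase.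

From where is the barrier counted? Up to here the zero has been the pair of separated molecules. The two partners also form a complex at the reactant end of the path, and that minimum is a second starting point. The same saddle point, taken from there, carries an 18.7 kcal/mol barrier in electronic energy above the complex of the two partners at ωB97M-V/def2-TZVP//B3LYP-D3(BJ)/def2-SVP in the gas phase. In free energy the same zero brings a 20.7 kcal/mol barrier in free energy (low modes after Grimme, 1 M) above the complex of the two partners at ωB97M-V/def2-TZVP//B3LYP-D3(BJ)/def2-SVP in the gas phase.

How far apart do the two zeros lie? Counted from the complex of the two partners the barrier in electronic energy at B3LYP-D3(BJ)/def2-SVP in the gas phase is 7.9 kcal/mol higher than counted from the separated molecules. Keep basis-set superposition in mind: with a double-zeta basis, partners that sit close use each other's basis functions, so the complex and the saddle point both come out a few kcal/mol too low relative to the separated molecules.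

Where does the step lead? The product is `CN1C=C(CF)N(C2CC2)N1C`, a ring of five atoms. The step has a reaction energy of -43.8 kcal/mol in electronic energy between the minima at the two ends of the path at B3LYP-D3(BJ)/def2-SVP in the gas phase. It also has a reaction energy of -45.3 kcal/mol in electronic energy between the minima at the two ends of the path at ωB97M-V/def2-TZVP//B3LYP-D3(BJ)/def2-SVP in the gas phase.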